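Question: for the rearrangement `C=[C:2]1O[CH:3]=[C:9](O)[C@H:4]1C>>C=[C:2]1O[C@H:3]1/[C:9](O)=[CH:4]/C`, how high is the barrier at each of the levels applied to the saddle point and its two minima?

Answer. C2-C3 forms and C4-C2 breaks. These are the two bonds that the drawn structures require. In the reactant `C=[C:2]1O[CH:3]=[C:9](O)[C@H:4]1C`, C2 carries the exocyclic methylene group and is joined to the ring oxygen and to C4, the carbon with the methyl group. C3 stands on the other side of the same oxygen and is double-bonded to C9, the carbon with the hydroxyl group. In the product `C=[C:2]1O[C@H:3]1/[C:9](O)=[CH:4]/C`, C2, the oxygen and C3 make up a ring of three atoms. C9 now hangs outside that ring. In the drawing, C9-C3 drops to a single bond and C4-C9 rises to a double bond. At the saddle point the reacting atoms C2, C3, C9 and C4 form a ring of four atoms.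

The geometries of the saddle point and of the minima on both sides were optimised at B3LYP-D3(BJ)/def2-SVP in the gas phase. Every other level enters as a single point on those geometries. What does each level give for the barrier, and how does the number differ from that of the geometry's own level?

One convention comes before any number: energies are given in electronic energy at B3LYP-D3(BJ)/def2-SVP in the gas phase, unless something else is named, and a barrier is counted from the minimum at the reactant end of the path.

The barriers are taken with the geometry's own level at the head. In the calculation, on the geometries optimised at B3LYP-D3(BJ)/def2-SVP, the saddle point's and those of the minima on both sides, the barrier in electronic energy above the minimum at the reactant end of the path in the gas phase comes to 83.1 kcal/mol at B3LYP-D3(BJ)/def2-SVP, 82.3 kcal/mol at B3LYP/def2-SVP, 83.6 kcal/mol at M06-2X/def2-TZVP and 84.1 kcal/mol at ωB97M-V/def2-TZVP.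

The reaction energies are a separate matter. The geometry's own level yields a reaction energy of 26.9 kcal/mol in electronic energy between the minima at the two ends of the path at B3LYP-D3(BJ)/def2-SVP in the gas phase. The next level has a reaction energy of 25.3 kcal/mol in electronic energy between the minima at the two ends of the path at B3LYP/def2-SVP//B3LYP-D3(BJ)/def2-SVP in the gas phase. Then comes a reaction energy of 24.8 kcal/mol in electronic energy between the minima at the two ends of the path at M06-2X/def2-TZVP//B3LYP-D3(BJ)/def2-SVP in the gas phase. The remaining level yields a reaction energy of 26.0 kcal/mol in electronic energy between the minima at the two ends of the path at ωB97M-V/def2-TZVP//B3LYP-D3(BJ)/def2-SVP in the gas phase.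

Now the shifts of the barrier against the geometry's own level, in the same order of levels. In electronic energy in the gas phase, the change from B3LYP-D3(BJ)/def2-SVP to B3LYP/def2-SVP//B3LYP-D3(BJ)/def2-SVP moves the barrier, counted from the minimum at the reactant end of the path, by 0.8 kcal/mol, which counts as about the same. In electronic energy in the gas phase, the change from B3LYP-D3(BJ)/def2-SVP to M06-2X/def2-TZVP//B3LYP-D3(BJ)/def2-SVP moves the barrier, counted from the minimum at the reactant end of the path, by 0.5 kcal/mol, which counts as about the same.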